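Let us stand where the forecaster stood, in front of this drawing: `C[N+:7](=[CH2:9])[N-:5]C(=O)C(F)(F)F.FC(F)[C:3]#[CH:1]>>C[N:7]1[CH2:9][CH:1]=[C:3](C(F)F)[N:5]1C(=O)C(F)(F)F`. The forecaster thought that C9 and N5 would be two very different ends of the dipole. The step drawn here, read from left to right, is a 1,3-dipolar cycloaddition of an azomethine imine to an alkyne. Partner A is `[CH2:9]=[N+:7](C)[N-:5]C(=O)C(F)(F)F`, which bears N5, N7 and C9, and partner B is `[CH:1]#[C:3]C(F)F`, which bears C1 and C3.

Let us read the board before going on. N5 carries the trifluoroacetyl group and a formal negative charge. N7 carries a methyl group, a formal positive charge and a double bond to C9. In partner B, the difluoromethyl group stands on C3, and C1 is the terminal carbon with its hydrogen. Two bonds form, C9-C1 and N5-C3. Meanwhile C9-N7 drops to a single bond and C1-C3 drops to a double bond. The product on the right carries a five-membered ring.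

Now back to the forecaster's line of thought. The forecaster reasoned that the trifluoroacetyl group would drain density from N5 into its carbonyl. That should leave N5 a poor nucleophile and C9 the reactive end of the dipole. On the alkyne, the forecaster argued that the difluoromethyl group would withdraw inductively and make C1 the more electrophilic carbon. From this one would expect C9-C1 to be the shorter forming contact at the transition state and N5-C3 to stay stretched.

For the barrier, the forecaster judged both partners electron-poor and expected a mediocre frontier match, which should keep the barrier from being low. It also reasoned that an unstabilized dipole and a terminal alkyne should keep the barrier from being high, though it was mistaken to call this dipole unstabilized, since the trifluoroacetyl group stabilizes the negative charge on N5. Turning a triple bond and a dipole into two new single bonds should release a great deal of energy, so the forecaster inferred a transition state lying early on the path.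

Now we open the calculation and go to the saddle point. It has a single imaginary frequency of 323i cm-1, and the path has a single stage. Of the stretching of the two forming bonds in the imaginary mode, C9-C1 makes up 71%.

We take the distances one at a time. The optimised structure has a C9-C1 distance of 2.33 Å at the transition state. The forecast of 2.15 Å for C9-C1 turned out 0.18 Å too short. The other forming bond comes out with an N5-C3 distance of 2.31 Å. The forecast of 2.55 Å for N5-C3 turned out 0.24 Å too long. For scale, the finished ring has a C9-C1 distance of 1.51 Å at the product end of the path and an N5-C3 distance of 1.43 Å.

Distances alone leave us wanting a second measure, so we write a convention on the board. Charges are IAO charges and bond orders are Wiberg bond orders in the IAO basis, at B3LYP-D3(BJ)/def2-SVP. The saddle point carries a C9-C1 bond order of 0.26 at the transition state and an N5-C3 bond order of 0.20. The two bonds drawn as multiple bonds stand at a C9-N7 bond order of 1.48 and a C1-C3 bond order of 2.61. C9-C1 stands at 25% of its change in bond order, and N5-C3 stands at 19% of its change in bond order. On average the two forming bonds stand at 22% of their change in bond order.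

Now the look of the transition state as a whole. The blind forecast that the transition state would be early holds: this is an early transition state.

What about charge passing between the partners? At this same point, partner A has given up 0.04 e of charge at the transition state, and partner B has taken up 0.04 e of charge at the transition state. The orbital levels come next. The gap from the HOMO of partner B to the LUMO of partner A at B3LYP-D3(BJ)/def2-SVP, 6.3 eV, is smaller than the gap from the HOMO of partner A to the LUMO of partner B at B3LYP-D3(BJ)/def2-SVP, 6.6 eV.

That leaves the energies, and we fix the convention for them. Energies are given in electronic energy at ωB97M-V/def2-TZVP//B3LYP-D3(BJ)/def2-SVP in the gas phase and a barrier is counted from the separated molecules, unless something else is named. Across the whole step we have a reaction energy that comes to -63.0 kcal/mol between the separate, relaxed molecules of the two sides, in electronic energy at ωB97M-V/def2-TZVP//B3LYP-D3(BJ)/def2-SVP in the gas phase. The climb to the saddle point comes out as a 12.5 kcal/mol barrier above the separated molecules, in electronic energy at ωB97M-V/def2-TZVP//B3LYP-D3(BJ)/def2-SVP in the gas phase. The blind forecast of 19.0 kcal/mol for the barrier in electronic energy above the separated molecules at ωB97M-V/def2-TZVP//B3LYP-D3(BJ)/def2-SVP in the gas phase turned out 6.5 kcal/mol too high.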